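Here is the step on the board: `C=C[C:6]([CH:3]=[CH2:9])=[O:2].C[C:1]1=[CH:8]C1>>C=C[C:6]1=[CH:3][CH2:9][C@@H:8]2C[C@:1]2(C)[O:2]1`. As drawn, from left to right, this step is a hetero-Diels-Alder reaction of a heterodiene with an alkene.

What has to be made? Two new bonds: C9-C8 forms, and O2-C1 forms. What has to be broken? No bond is lost outright; three double bonds give way to single ones. C6-O2 drops to a single bond, C9-C3 drops to a single bond, and C8-C1 drops to a single bond, while C3-C6 rises to a double bond.

Which molecules carry these atoms? On the left you have a ketone with carbonyl carbon C6 and carbonyl oxygen O2. Two vinyl groups stand on C6: one is C3 and its methylene end C9, and the other has no labels. Beside it you have a cyclopropene. C1 and C8 are the two ring carbons joined by the double bond, and a methylene carbon bonded to both closes the three-membered ring. What else sits on those two? C1 carries a methyl group, and C8 a hydrogen.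

On the right you have one molecule. Its six-membered ring runs O2, C6, C3, C9, C8, C1 and back to O2. That ring shares C8-C1 with the three-membered ring, and its C6 carries a vinyl group.

Each reaction energy is taken between the separate, relaxed molecules of the two sides; both levels are run on one set of geometries, from B3LYP-D3(BJ)/def2-SVP; the comparison is of electronic energies in the gas phase. At B3LYP-D3(BJ)/def2-SVP this step's reaction energy is -57.2 kcal/mol; at B3LYP-D3(BJ)/def2-TZVP it is -50.5 kcal/mol: a shift of +6.7 kcal/mol. Within the class, over 174 counted steps, the same change of level shifts the reaction energy by +7.1 kcal/mol in the median, by +6.6 kcal/mol to +7.9 kcal/mol in eight of ten; among those counted, this step lies inside that span. As to a further step of the class, the estimate of the reaction energy at B3LYP-D3(BJ)/def2-TZVP is the value at B3LYP-D3(BJ)/def2-SVP plus 7.1 kcal/mol, usually to within 0.8 kcal/mol, as far as that span reaches from the median; that margin is on the change of level alone. This step by the rule: -57.2 kcal/mol plus 7.1 kcal/mol comes to -50.1 kcal/mol, where B3LYP-D3(BJ)/def2-TZVP gives -50.5 kcal/mol; 0.4 kcal/mol apart, inside the margin.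

How often such an estimate holds was counted on some computed cases of the class; for further cases it may hold less often.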